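`CC(=O)[N-:8]/[N+:3](C)=[N:7]/C(F)(F)F.C[CH:4]=[CH2:9]`

An acetyl group sits on N8 and a trifluoromethyl group on N7, the two end atoms of the three-nitrogen chain in `CC(=O)[N-:8]/[N+:3](C)=[N:7]/C(F)(F)F`, and the middle atom N3 bears a methyl group; in the partner `C[CH:4]=[CH2:9]`, C4 bears a methyl group and one hydrogen, while C9 is a terminal methylene carbon. The reaction as drawn is `CC(=O)[N-:8]/[N+:3](C)=[N:7]/C(F)(F)F.C[CH:4]=[CH2:9]>>CC(=O)[N:8]1[N:3](C)[N:7](C(F)(F)F)[C@@H:4](C)[CH2:9]1`. As drawn, from left to right, this step is a 1,3-dipolar cycloaddition of an azimine to an alkene. Formal charges mark the azimine: N8 carries the negative charge and N3 the positive one, and N3 is joined to N7 by a double bond. The alkene, propene, holds its double bond between C4 and C9. N7-C4 forms, joining the nitrogen that bears the trifluoromethyl group to the carbon that bears the methyl group, and N8-C9 forms, joining the acetylated nitrogen to the methylene carbon. N7-N3 drops to a single bond, and C4-C9 drops to a single bond. The product is an uncharged five-membered ring of N8, N3, N7, C4 and C9, with three nitrogens in a row and two carbons. In the product C4 is a stereocentre, drawn with one configuration. One level serves throughout, B3LYP-D3(BJ)/def2-SVP, and the energies are electronic; nothing was optimised in a solvent model: the gas-phase geometries are kept, and the energy in such a model is computed on them as they are; a barrier is counted from the separated molecules. This step's numbers are for its endo transition state. This step has a barrier of 5.6 kcal/mol in the gas phase and one of 7.9 kcal/mol in a conductor-like polarizable continuum model of acetonitrile; the shift with the change of medium is +2.3 kcal/mol. Among the steps counted for the class, 203 in all, the median shift of the barrier is +4.1 kcal/mol; eight of ten lie between +1.7 kcal/mol and +6.3 kcal/mol; this step is one of the counted; it lies within that span. With a further step of the class in view, the barrier in the conductor-like model of acetonitrile is estimated as the one in the gas phase plus 4.1 kcal/mol, plus or minus 2.4 kcal/mol, the farthest that the span runs from its median; no error of a continuum model is in that margin, only the spread of the shift; with 2.4 kcal/mol of margin on 4.1 kcal/mol, eight cases of ten share the sign of the shift, while its size runs from +1.7 kcal/mol to +6.3 kcal/mol. Carried out on this step, the rule gives 5.6 kcal/mol plus 4.1 kcal/mol, that is 9.7 kcal/mol, and the calculation in the conductor-like model of acetonitrile has 7.9 kcal/mol; the gap, 1.8 kcal/mol, lies inside the margin; with nothing added the gap would be 2.3 kcal/mol. On the same geometries the more reliable ωB97M-V/def2-TZVP gives this step a gas-phase barrier of 13.6 kcal/mol.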